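The isopropyl member: `CC(C)[C@@H:1](C)[C:3](=O)[N:5]=[N+:6]=[N-:4]>>CC(C)[C@@H:1](C)[N:5]=[C:3]=O.[N:6]#[N:4]`

The methoxymethyl member: `COC[C@H:1](C)[C:3](=O)[N:5]=[N+:6]=[N-:4]>>COC[C@H:1](C)[N:5]=[C:3]=O.[N:6]#[N:4]`

Each of the two reactions drawn here, read from left to right, is a Curtius rearrangement.

What stays the same in both: the acyl azide core, with the carbonyl carbon C3 bonded to C1 and to N5, and the azide chain N5, N6, N4 attached there. C1 also carries a hydrogen and a methyl group, and it is a stereocentre in each starting molecule. The bond changes are shared as well. C1-N5 forms, C1-C3 breaks and N5-N6 breaks. C3-N5 rises to a double bond, and N6-N4 becomes the triple bond of molecular nitrogen, one of the two products. The other product is an isocyanate, in which N5 is bonded to C1 and to C3, and C3 is double-bonded to its oxygen.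

The one group that is changed is the remaining substituent on C1. In the isopropyl member it is an isopropyl group, a carbon carrying two methyl groups. In the methoxymethyl member it is a methoxymethyl group, a methylene carbon carrying a methoxy oxygen. In both, the group sits directly on C1, an atom that gains one bond and loses another, and it stays on C1 in the isocyanate. None of its own bonds changes.

The level B3LYP-D3(BJ)/def2-SVP and the gas phase hold for every barrier here; gaps of 1.0 kcal/mol or less are left uncalled; both kinds of energy are asked on one set of geometries, optimised at B3LYP-D3(BJ)/def2-SVP, with the harmonic frequencies from there; the two barriers have one kind of zero: the reactant at its lowest located minimum; the free energies are for 298.15 K, each molecule taken as an ideal gas at 1 atm.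

In electronic energy the barrier is 33.7 kcal/mol for the isopropyl member and 35.7 kcal/mol for the methoxymethyl member; the isopropyl member's is the lower by 2.0 kcal/mol.

The isopropyl member's barrier stands at 30.3 kcal/mol and the methoxymethyl member's at 32.4 kcal/mol in free energy: the isopropyl member has the lower one, by 2.1 kcal/mol.

Going from electronic energy to free energy, the barrier of the isopropyl member moves by -3.4 kcal/mol, that of the methoxymethyl member by -3.3 kcal/mol; with its sign, as the methoxymethyl member's barrier less the isopropyl member's, the gap reads +2.0 kcal/mol and then +2.1 kcal/mol: a move of 0.1 kcal/mol.

With 297 pairs of 203 reactions of this class counted, a barrier's move has a median size of 3.7 kcal/mol, a gap's move one of 0.4 kcal/mol, and eight of ten gaps move by no more than 0.6 kcal/mol; 146 of the pairs have a gap that is called in electronic energy: in free energy the order is kept in 126 of these, turned round in none and too close to call in 20; the count holds this pair too.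

If a further pair of this class is in question, what the gap is in electronic energy serves as the estimate in free energy, and 0.6 kcal/mol is what eight of ten keep within; the barriers themselves move at least twice as far: 3.7 kcal/mol in the median against 0.4 kcal/mol; none of these numbers says how accurate the harmonic treatment is.

This pair's own move of the gap, 0.1 kcal/mol, lies within the 0.6 kcal/mol of eight in ten; the pair's order holds: the isopropyl member has the lower barrier in electronic energy and in free energy.

How often such an estimate holds was counted on some computed cases of the class; for further cases it may hold less often.

With the geometries unchanged, a better level, ωB97M-V/def2-TZVP, gives electronic barriers of 25.8 kcal/mol for the isopropyl member and 27.9 kcal/mol for the methoxymethyl member.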